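Picture what the forecaster had in hand: two drawn reactants, one drawn product, the list of bonds that change, and the question. It had no energy, no distance and no geometry of any saddle point. You are in the same position for a moment, so look at the drawings yourself.

The reactants are `[H]/N=[C:7](/C)[NH2:6]` and `N/[CH:4]=[CH:2]\O`, and the product is the single molecule `[H]/N=[C:7](/C)[C@H:4](N)[C@H:2](O)[NH2:6]`. What has to change? C7-C4 forms, N6-C2 forms, and C7-N6 breaks. The bond C2-C4 is drawn double in the reactant and single in the product. How many atoms take part? Four: C7, N6, C2 and C4, so the reacting atoms make a four-membered ring at the transition state.

Now the forecast. The forecaster reasoned that all three changes happen at once within that small ring. It reasoned that such a four-centre arrangement would be cramped and poorly suited in its orbitals, so the barrier should be high. The forecaster thought that the substituents would help only a little. It argued that the lone pairs on the oxygen and the amino group could support positive character on the alkene carbons, and that the imine nitrogen could do likewise for the amidine carbon. The forecaster concluded that this charge separation should take something off the barrier. For the geometry, it expected the breaking bond of the amidine to be clearly stretched. It expected the new nitrogen-carbon contact to be somewhat tighter than that stretched bond. As for position, the forecaster judged that the transition state would be central.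

What does the calculation give? Geometry comes before energy here. The saddle point shows lengths of 1.76 Å for C7-C4 and 2.00 Å for N6-C2 and 1.54 Å for C7-N6 at the transition state. To read the bonding you need a convention: the charges are IAO charges and the bond orders are of Wiberg's kind, in the IAO basis, at B3LYP-D3(BJ)/def2-SVP on the data set's geometries. With that in place, the calculation gives a bond order of 0.65 for C7-C4 at the transition state, a bond order of 0.41 for N6-C2 and a bond order of 0.85 for C7-N6. How far has each bond come? On that question, C7-C4 has made 68% of its change in bond order, and N6-C2 has made 40% of its change in bond order. For the breaking bond, C7-N6 has made 27% of its change in bond order. As one figure for the ring, on average the three forming and breaking bonds stand at 45% of their change in bond order.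

Now you need energies, and a word on what they mean: unless something else is named, an energy here is an electronic energy at B3LYP-D3/TZVP in the gas phase, and a barrier is counted from the separate reactants, each as the data set optimised it on its own. The energies are the RGD1 data set's own, at B3LYP-D3/TZVP; the set assigned the saddle point to this reaction with a trained classifier and reports no path followed from it at a DFT level; bond orders and charges are ours, at B3LYP-D3(BJ)/def2-SVP on the data set's geometries. How high is the climb? The calculation gives a barrier of 47.3 kcal/mol in electronic energy at B3LYP-D3/TZVP in the gas phase (above the separate reactants, each as the data set optimised it on its own). For the balance between the two sides it gives a reaction energy of -16.3 kcal/mol in electronic energy at B3LYP-D3/TZVP in the gas phase (between the molecules of the two sides, each as the data set optimised it on its own). For the way back it gives a reverse barrier of 63.6 kcal/mol in electronic energy at B3LYP-D3/TZVP in the gas phase (above the product as the data set optimised it on its own).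

Go through the guesses one at a time. On the height: the blind forecast of 48.0 kcal/mol for the barrier in electronic energy at B3LYP-D3/TZVP in the gas phase (above the separate reactants, each as the data set optimised it on its own) came out 0.7 kcal/mol too high, which counts as a hit. On where the saddle point sits: the blind forecast that the transition state would be central holds: the saddle point is central. On the forming bond to nitrogen: the blind forecast of 1.90 Å for N6-C2 at the transition state came out 0.10 Å too short, which counts as a hit. On the breaking bond: the forecast of 2.00 Å for C7-N6 came out 0.46 Å too long.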